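`CCC[C:6]1=[C:3](C(F)(F)F)[C@H:7]2CC[C@@H:4]1[C:5]2=[O:1]>>CCC[C:6]1=[CH:4]CC[CH:7]=[C:3]1C(F)(F)F.[C-:5]#[O+:1]`

`CCOC(=O)[C:6]1=[C:3](C(F)(F)F)[C@H:7]2CC[C@@H:4]1[C:5]2=[O:1]>>CCOC(=O)[C:6]1=[CH:4]CC[CH:7]=[C:3]1C(F)(F)F.[C-:5]#[O+:1]`

Taken from left to right as drawn, the one reaction is a cheletropic loss of carbon monoxide from a cyclic ketone to a diene and so is the other.

The propyl member and the ethoxycarbonyl member have the same core on the left-hand side: a bridged ketone, built on a six-membered carbon ring with a one-carbon carbonyl bridge across it. In both, the bridge carbon C5 carries O1 and is bonded to the ring carbons C7 and C4, two methylene carbons link C7 to C4, and a ring double bond joins C3 and C6, with a trifluoromethyl group on C3. The right-hand side of each holds two molecules: carbon monoxide, made up of C5 and O1, and a diene with a six-membered ring. The bond changes are the same in both. C7-C5 breaks and C4-C5 breaks. C3-C6 drops to a single bond, C7-C3 rises to a double bond and C6-C4 rises to a double bond. Between C5 and O1, the double bond of the ketone is a triple bond in carbon monoxide.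

The one group that is changed sits on C6: a propyl group in the propyl member, an ethoxycarbonyl group in the ethoxycarbonyl member. On the left-hand side, C6 is a carbon of the C3-C6 double bond and is bonded to C4, one of the two carbons that hold the bridge. On the right-hand side, C6 is a carbon of the C6-C4 double bond. On both sides, the changed group stands directly on an atom whose bonds change.

The level B3LYP-D3(BJ)/def2-SVP and electronic energy are common to the four reaction energies; the same structures, those optimised in the gas phase, are used in both media; either member's reaction energy is a difference between the separate, relaxed molecules of the two sides: right-hand side less left-hand side; lower means more negative or less positive, and a lower member is named only where the two differ by more than 1.0 kcal/mol.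

The propyl member's reaction energy in the gas phase amounts to 12.3 kcal/mol, the ethoxycarbonyl member's to 9.5 kcal/mol; the two differ by 2.8 kcal/mol, with the ethoxycarbonyl member the lower.

In a conductor-like polarizable continuum model of acetonitrile, 14.4 kcal/mol is computed as the reaction energy of the propyl member, 10.4 kcal/mol as that of the ethoxycarbonyl member; the ethoxycarbonyl member's reaction energy is the lower of the two, by 4.0 kcal/mol.

The difference, the ethoxycarbonyl member's reaction energy less the propyl member's, is what a formal exchange would cost or give: the ethoxycarbonyl member's reaction forwards together with the propyl member's backwards.

As the medium changes, the propyl member's reaction energy shifts by +2.1 kcal/mol, the ethoxycarbonyl member's by +0.9 kcal/mol; that takes the difference from -2.8 kcal/mol to -4.0 kcal/mol: a change of 1.2 kcal/mol.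

For 320 pairs from 264 reactions of the class, 0.4 kcal/mol is the median size of a difference's change, 2.3 kcal/mol that of a reaction energy's shift; in eight pairs out of ten the change is 0.9 kcal/mol or less; 192 pairs can be ranked in the gas phase, and in the conductor-like model of acetonitrile the ranking is unchanged in 175, reversed in none and lost, as too close, in 17; this pair is part of that count.

On a further pair from this class, take the difference in the conductor-like model of acetonitrile to be its value in the gas phase: within 0.9 kcal/mol of that value eight times out of ten; in 175 of the 192 ranked pairs the lower member stays the same; the 0.4 kcal/mol of a difference compares with 2.3 kcal/mol for a reaction energy on its own: at least double; the counts compare one setting with the other and give no verdict on the continuum model.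

Held against that rule, this pair's difference changes by 1.2 kcal/mol, outside the rule's 0.9 kcal/mol; the ethoxycarbonyl member stays the lower member, in the gas phase and in the conductor-like model of acetonitrile.

How often such an estimate holds was counted on some computed cases of the class; for further cases it may hold less often.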